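A: The drawing: `CS[C:2]([O:5][C@@H:9](CC(F)F)[CH2:4]C)=[S:1]>>C/[CH:4]=[CH:9]\CC(F)F.CS[C:2](=[O:5])[SH:1]`. The forecaster thought that S1 would reach over to H4 on C4 and that the carbon-oxygen bond C9-O5 would go in the same move. As drawn, from left to right, this step is a Chugaev elimination.

B: Which atoms are in play?

A: As drawn, C2 carries S1 by a double bond and O5 by a single bond, and O5 is joined to C9. C4 is bonded to C9 and bears H4 and a methyl group. C9 also bears the chain that ends in the difluoromethyl group. Across the arrow, H4-S1 forms, H4-C4 breaks and C9-O5 breaks. C4-C9 rises to a double bond, O5-C2 rises to a double bond and C2-S1 drops to a single bond.

B: What would set the height of the barrier?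

A: The forecaster pictured S1, C2, O5, C9, C4 and H4 closing a ring of six atoms at the transition state. It reasoned that the distortion of this ring would set the barrier. It also reasoned that the barrier would depend on how poor a base the thiocarbonyl sulfur should be toward an unactivated alkyl hydrogen.

B: And the groups around that ring?

A: The forecaster argued that the methyl group on C4 should make H4 easier to remove. It thought that the secondary centre C9 should help the carbon-oxygen bond loosen. The difluoromethyl group should pull electron density only mildly and nudge the barrier up a little.

B: How would the transition state look?

A: The forecaster expected the hydrogen transfer to be advanced, with H4-C4 clearly stretched. It expected C9-O5 to be lengthened until clearly broken in character but not yet gone. The forecaster judged the two events to be balanced and expected a central transition state.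

B: Now the calculation. How high is the climb?

A: For the energies, here the level is M06-2X/def2-TZVP//B3LYP-D3(BJ)/def2-SVP in the gas phase, energies are told in electronic energy and a barrier is measured from the reactant at its lowest located minimum, save where something else is named. The calculation gives a barrier of 44.4 kcal/mol at M06-2X/def2-TZVP//B3LYP-D3(BJ)/def2-SVP in the gas phase, in electronic energy, above the reactant at its lowest located minimum. The blind forecast of 36.0 kcal/mol for the barrier in electronic energy above the reactant at its lowest located minimum at M06-2X/def2-TZVP//B3LYP-D3(BJ)/def2-SVP in the gas phase proved 8.4 kcal/mol too low.

B: And the balance of the whole step?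

A: Between the two sides stands a 16.0 kcal/mol reaction energy at M06-2X/def2-TZVP//B3LYP-D3(BJ)/def2-SVP in the gas phase, in electronic energy, between the separate, relaxed molecules of the two sides.

B: Now the hydrogen. What happens at C4?

A: The optimised path starts with H4-C4 at 1.10 Å at the reactant end of the path and reaches H4-C4 at 1.22 Å at the transition state. The forecast of 1.38 Å for H4-C4 proved 0.16 Å too long.

B: The carbon-oxygen bond?

A: Here the path runs from C9-O5 at 1.45 Å at the reactant end of the path to C9-O5 at 2.14 Å at the transition state. The forecast of 1.95 Å for C9-O5 proved 0.19 Å too short.

B: And the sulfur that receives the hydrogen?

A: The saddle point has H4-S1 at 1.84 Å, and the path closes on H4-S1 at 1.36 Å at the product end of the path. For the bonding itself, by bond order is meant the Wiberg bond order in the IAO basis, by charge the IAO charge, at B3LYP-D3(BJ)/def2-SVP.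

B: What does the saddle point show on that scale?

A: The three drawn changes appear as H4-C4 with a bond order of 0.60 at the transition state, H4-S1 with a bond order of 0.29 and C9-O5 with a bond order of 0.26. The heavy-atom frame shows C4-C9 with a bond order of 1.30, O5-C2 with a bond order of 1.51 and C2-S1 with a bond order of 1.29.

B: Does the charge on the oxygen move?

A: The computed charge goes from -0.31 e on O5 at the reactant end of the path to -0.46 e on O5 at the transition state.

B: How far has each bond come, then?

A: H4-C4 stands at 37% of its change in bond order. H4-S1 stands at 31% of its change in bond order. C9-O5 stands at 70% of its change in bond order. At the transition state, C9-O5 is further along than H4-C4, and at the transition state, H4-S1 is less advanced than C9-O5. The hydrogen transfer and the carbon-oxygen cleavage thus proved less balanced than the forecaster expected, with the hydrogen transfer lagging.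

B: And the sequence along the path?

A: The path runs in one stage. Along the path C9-O5 changes before H4-C4, and along the path C9-O5 changes before H4-S1. On average the three forming and breaking bonds stand at 46% of their change in bond order at the transition state. The blind forecast that the transition state would be central holds: the transition state is central.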